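`[CH:1]#[N+:5][O-:6].c1coc([C:9]#[N:3])n1>>c1coc(-[c:9]2[o:6][n:5][cH:1][n:3]2)n1`

`C=C[C:1]#[N+:5][O-:6].c1coc([C:9]#[N:3])n1>>C=C[c:1]1[n:5][o:6][c:9](-c2ncco2)[n:3]1`

One class holds both reactions shown: taken from left to right as drawn, either one is a 1,3-dipolar cycloaddition of a nitrile oxide to a cyano group.

The cyano partner is the same in the hydrogen member and the vinyl member: an oxazole ring with a cyano group on it, carbon C9 and nitrogen N3. On the left-hand side of each reaction it stands beside a nitrile oxide, a chain of three atoms, C1, N5 and O6, with a plus charge drawn on N5 and a minus charge on O6. On the right-hand side stands one molecule with no charges: the oxazole ring now carries a new five-membered ring, an oxadiazole, in which C9, O6, N5, C1 and N3 run round in that order. That ring comes from two new bonds: C1-N3 forms, and O6-C9 forms. No atom leaves. C1-N5 and N3-C9 are drawn as triple bonds on the left-hand side, and on the right-hand side each of these atom pairs is a ring bond. The one change between the members is the group on C1: a hydrogen atom in the hydrogen member, a vinyl group in the vinyl member. It sits directly on an atom whose bonds change, on both sides: on the nitrile oxide carbon at the left, and on the ring carbon between N5 and N3 at the right.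

The four reaction energies are electronic energies, computed for the gas phase; for both members the reaction energy is taken between the separate, relaxed molecules of the two sides, right-hand side less left-hand side; the structures of reactants and products were optimised once, at B3LYP-D3(BJ)/def2-SVP, and both levels use them; a difference of 1.0 kcal/mol or less is too close to call; above that, the lower reaction energy is the more negative or less positive one.

Taken at M06-2X/def2-TZVP, the reaction energy is -58.5 kcal/mol in the hydrogen member's case and -58.7 kcal/mol in the vinyl member's: a difference of 0.2 kcal/mol, too close to call.

The hydrogen member's reaction energy at ωB97M-V/def2-TZVP amounts to -61.1 kcal/mol, the vinyl member's to -62.5 kcal/mol; the difference comes to 1.4 kcal/mol, and the lower value belongs to the vinyl member.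

On paper, the vinyl member's reaction forwards and the hydrogen member's backwards add up to an exchange, whose energy is the vinyl member's reaction energy less the hydrogen member's.

From M06-2X/def2-TZVP to ωB97M-V/def2-TZVP, -2.6 kcal/mol is the shift of the hydrogen member's reaction energy and -3.8 kcal/mol that of the vinyl member's; the difference between the two changes by 1.2 kcal/mol, from -0.2 kcal/mol to -1.4 kcal/mol.

In this class, where 60 pairs of 45 reactions are counted, 0.5 kcal/mol is the median size of a difference's change, 3.9 kcal/mol that of a reaction energy's shift; in eight pairs out of ten the change is 1.3 kcal/mol or less; ranking is possible at M06-2X/def2-TZVP for 39 pairs: at ωB97M-V/def2-TZVP the ranking comes out the same in 38, opposite in none, too close to call in 1; the pairs counted for the class include this pair.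

Looking ahead to the next pair of this class, the difference at M06-2X/def2-TZVP serves as the estimate at ωB97M-V/def2-TZVP, to within 1.3 kcal/mol eight times out of ten; in 38 of the 39 ranked pairs the lower member stays the same; single reaction energies are shifted at least twice as much, 3.9 kcal/mol against 0.5 kcal/mol in the median; whether either level is right in itself, these counts do not say.

Carried over unchanged, this pair's difference would be off by 1.2 kcal/mol, within the 1.3 kcal/mol allowed; no ranking can be given at M06-2X/def2-TZVP; at ωB97M-V/def2-TZVP the vinyl member is the lower.

How often such an estimate holds was counted on some computed cases of the class; for further cases it may hold less often.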